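Notes for later, so I can redo this one from the structures alone. Start at the reactant end of the path, with every bond as drawn on the left of the arrow: `CC/[N:9]=[C:2](\C)[O:7][C:3](=O)CC(=O)OC>>CC[N:9]([C:2](C)=[O:7])[C:3](=O)CC(=O)OC`. On that left side N9 carries the ethyl group and a double bond to C2. C2 also bears a methyl group and O7, and O7 is joined by a single bond to C3. C3 is a carbonyl carbon with its own doubly bonded oxygen, and it leads through a methylene group to the methyl ester. So the chain from nitrogen to the acyl carbon runs N9, C2, O7, C3.

As drawn, from left to right, this step is a Mumm rearrangement.

Now the right side. N9 holds three single bonds: to the ethyl group, to C2 and to C3. C2 keeps its methyl group and has O7 as a carbonyl oxygen. Reading the two sides against each other, N9-C3 forms and O7-C3 breaks, so C3 swaps O7 for N9 as its partner. C2-O7 rises to a double bond and C2-N9 drops to a single bond. The ethyl group and the ester arm are drawn alike on both sides.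

What is left to find? The place of the transition state, its height, and the timing of the two bonds at C3.

Conventions for all of this: unless something else is named, an energy here is an electronic energy at B3LYP-D3(BJ)/def2-SVP in the gas phase and a barrier is counted from the minimum at the reactant end of the path. Also, the bond orders are of Wiberg's kind, in the IAO basis and the charges are IAO charges.

Where does the transition state lie on the way from O7 on C3 to N9 on C3? The transition state is reached at 35% of the stretch of the path in which the bonds change. The atom to watch there is C3, with its bonds to N9 and O7. The point at 35% of the stretch of the path in which the bonds change has an electronic energy at B3LYP-D3(BJ)/def2-SVP in the gas phase of 16.5 kcal/mol above the minimum at the reactant end of the path, with 1.86 Å for N9-C3 (bond order 0.45), 1.68 Å for O7-C3 (0.55).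

How high is that saddle point? The calculation gives a barrier that comes to 16.5 kcal/mol in electronic energy above the minimum at the reactant end of the path at B3LYP-D3(BJ)/def2-SVP in the gas phase. Beside it stands a barrier that comes to 16.8 kcal/mol in electronic energy above the minimum at the reactant end of the path at ωB97M-V/def2-TZVP//B3LYP-D3(BJ)/def2-SVP in the gas phase.

Do N9-C3 and O7-C3 change one after the other, or together? Along the path O7-C3 and N9-C3 change together. N9-C3 reaches half of its change at 39% of the stretch of the path in which the bonds change, and O7-C3 reaches half of its change at 37% of that stretch. The path has a single stage.

Next, back to C3 and its bonds to N9 and O7. The point at 75% of the stretch of the path in which the bonds change has an electronic energy at B3LYP-D3(BJ)/def2-SVP in the gas phase of 8.9 kcal/mol below the minimum at the reactant end of the path, with 1.45 Å for N9-C3 (bond order 0.92), 2.47 Å for O7-C3 (0.03).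

From the point at 75% of that stretch the energy has 12.0 kcal/mol yet to fall to the minimum at the product end of the path. The step has a reaction energy of -20.9 kcal/mol in electronic energy between the minima at the two ends of the path at B3LYP-D3(BJ)/def2-SVP in the gas phase.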